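What happens to the bonds in `CC(=O)Oc1cccc([C:9]#[N+:3][S-:7])c1.N#C[C:2]#[C:5]C#N>>CC(=O)Oc1cccc(-[c:9]2[n:3][s:7][c:5](C#N)[c:2]2C#N)c1`, and how high is the barrier of this step?

Two bonds have to be made, C9-C2 and S7-C5, and no bond has to be broken outright. C9-N3 and C2-C5 stay in place, but each is a triple bond in the reactants as drawn and a bond of a ring in the product.

Start from the reactant `CC(=O)Oc1cccc([C:9]#[N+:3][S-:7])c1`. Its reacting part is a chain of three atoms, C9, N3 and S7, with a triple bond between carbon and nitrogen, a formal plus charge on N3 and a formal minus charge on S7. C9 bears the benzene ring, and the acetate ester group stands meta to the chain on that ring. The two ends of the chain are C9 and S7, and these are the atoms that take up the new bonds.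

The other reactant, `N#C[C:2]#[C:5]C#N`, has a carbon-carbon triple bond, C2-C5, with a cyano group on each of its two carbons. Its two ends are alike as drawn, so the two ways of orienting the reactants lead to one and the same product.

C9-C2 joins one end of the chain to one alkyne carbon, and S7-C5 joins the other end to the other alkyne carbon. The product is `CC(=O)Oc1cccc(-[c:9]2[n:3][s:7][c:5](C#N)[c:2]2C#N)c1`, and its new ring is five-membered, with three carbons, one nitrogen and one sulfur. Going round it gives C9, N3, S7, C5, C2 and back to C9. The benzene ring stands on C9, and the cyano groups stand on C5 and C2. Nitrogen and sulfur are both neutral as drawn in the product. The ester group, the benzene ring and both cyano groups come through the step as drawn.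

One saddle point stands between the reactants and the product in this step.

Energies are electronic, at B3LYP-D3(BJ)/def2-SVP; the barrier is counted from the complex of the two partners; each number in a solvent rests on single points at the gas-phase geometries and is set against the gas phase; 0.5 kcal/mol or less counts as about the same.

For this step the calculation gives a barrier of 9.2 kcal/mol in the gas phase.

Acetonitrile lowers the barrier by 0.6 kcal/mol in the conductor-like model and raises it by 0.1 kcal/mol in SMD: the second counts as about the same as in the gas phase.

Toluene lowers the barrier by 0.4 kcal/mol in the conductor-like model and raises it by 0.5 kcal/mol in SMD: both count as about the same as in the gas phase.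

In the conductor-like model the barrier comes out about the same in acetonitrile and in toluene: 0.2 kcal/mol apart.

The charges are IAO charges.

The labelled atoms are C9, N3 and S7 of the chain and C2 and C5 of the alkyne, and the bonds that change at them are C9-C2 and S7-C5, which form, and C9-N3 and C2-C5, which go from triple bonds as drawn to bonds of the ring.

At the transition state the labelled atoms bear 0.27 e more charge, signs aside, than at the reactant end of the path.

Take 100 steps computed alike whose labelled atoms bear over 0.10 e more charge, signs aside, at the transition state: acetonitrile in the conductor-like model lowers the barrier in 62 of them, leaves it about the same in 21 and raises it in 17; this step is among the 62 with the lower barrier; in SMD acetonitrile leaves this step's barrier about the same.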